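`CC(C)(c1ccccc1)[C:8]#[CH:3].C[S:5][OH:2]`

Notes to self, one step. C8, the inner alkyne carbon, carries a quaternary carbon bearing two methyl groups and a phenyl ring; C3, the outer alkyne carbon, carries one hydrogen. On the other molecule, S5 carries a methyl group and is bonded to O2, and O2 holds H2. The reaction as drawn is `CC(C)(c1ccccc1)[C:8]#[CH:3].C[S:5][OH:2]>>CC(C)(c1ccccc1)[C:8](=[CH2:3])[S@@:5](C)=[O:2]`. As drawn, from left to right, this step is a syn addition of a sulfenic acid to an alkyne over five centres, giving the vinyl sulfoxide. The reactant side has two molecules: the alkyne `[CH:3]#[C:8]C(C)(C)c1ccccc1` and the sulfenic acid `C[S:5][OH:2]`. The product side has one, the vinyl sulfoxide `[CH2:3]=[C:8]([S@@:5](C)=[O:2])C(C)(C)c1ccccc1`. Two bonds are new on the product side, C3-H2 and C8-S5, and one is gone, O2-H2. The hydrogen that O2 held in the acid now sits on C3, which makes C3 a methylene end with two hydrogens. Sulfur is bonded to the inner carbon, so C8 bears both S5 and the quaternary carbon, and it has no hydrogen on either side of the step. C3-C8 is a triple bond in the alkyne and is drawn as a double bond in the product. The sulfur-oxygen bond is drawn single in the acid and double in the sulfoxide, where O2 has no hydrogen. The drawing gives S5 a defined configuration in the product. In this class two molecules become one; geometries, harmonic frequencies and energies are all computed at B3LYP-D3(BJ)/def2-SVP in the gas phase; the two reaction energies told here are taken between the separate, relaxed molecules of the two sides, as the product side's energy less the reactant side's. For this step the calculation gives a reaction energy of -27.4 kcal/mol in electronic energy and of -24.2 kcal/mol with zero-point energy: its correction is +3.2 kcal/mol. Joining two molecules into one turns part of their free motion into vibrations; each vibration holds zero-point energy even at absolute zero, and the product side carries more of that energy. Over all 22,029 computed steps in which two molecules become one, whatever their class, none larger than 28 non-hydrogen atoms, around a median of +4.5 kcal/mol, four in five of the corrections lie from +3.4 kcal/mol to +5.6 kcal/mol; so a step of no known class is estimated by its electronic reaction energy plus 4.5 kcal/mol, with 1.1 kcal/mol as the margin. That count is mostly of cycloadditions, though, and a whole class of any kind can lie outside its margin. Within the class, over 289 counted steps, the correction has its median at +2.9 kcal/mol; +2.7 kcal/mol to +3.1 kcal/mol holds four of five; this step's own correction lies over that range. The reaction energy with zero-point energy of a further step of this class is estimated by its electronic reaction energy plus 2.9 kcal/mol, the margin being 0.2 kcal/mol, as far as that range reaches from the median; the margins told here describe the correction's spread, not the reaction energy's accuracy. On this step, by the count of molecules alone, -27.4 kcal/mol plus 4.5 kcal/mol gives -22.9 kcal/mol, 1.3 kcal/mol from the computed -24.2 kcal/mol: outside the count's margin of 1.1 kcal/mol. With the class known, -27.4 kcal/mol plus 2.9 kcal/mol comes to -24.5 kcal/mol, which leaves 0.3 kcal/mol to the computed -24.2 kcal/mol, outside the class's margin of 0.2 kcal/mol; of the two the class's rule lands nearer.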